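The reaction as drawn, `COc1ccccc1[C:7]1=[CH:4][CH2:6][O:8][S@@:3](=O)[CH2:9]1>>COc1ccccc1[C:7]([CH:4]=[CH2:6])=[CH2:9].O=[S:3]=[O:8]`, puts an ortho-methoxyphenyl group on C7, with the methoxy group on the benzene ring carbon next to the one bonded to C7. The step drawn here, read from left to right, is a retro-hetero-Diels-Alder loss of sulfur dioxide from a sultine to a diene.

The reactant holds a six-membered ring of four carbons, one oxygen and one sulfur, which run C7, C4, C6, O8, S3 and C9 around the ring. C7 carries the aryl group and is joined by a double bond to C4, which bears one hydrogen. C6 is a methylene group between C4 and the ring oxygen O8. C9 is another methylene group, between C7 and S3. S3 is bonded to O8 and to C9, bears a doubly bonded oxygen outside the ring, and is drawn with a defined configuration.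

Two bonds break, C9-S3 and C6-O8, and both belong to the ring, so the ring opens. C9-C7 rises to a double bond. C4-C6 rises to a double bond. O8-S3 rises to a double bond. C7-C4 drops to a single bond. The new organic molecule is an open-chain diene in which C9 and C6 are terminal methylene ends, C4 still bears its hydrogen and C7 still bears the aryl group. S3 now bears two doubly bonded oxygens, O8 and the one that stood outside the ring, and no carbon, and its defined configuration is gone. The aryl group and its methoxy group take part in none of these bond changes.

Counted from the reactant at its lowest located minimum: electronic energies, gas phase, geometries from B3LYP-D3(BJ)/def2-SVP throughout. The barrier of this step: 26.4 kcal/mol at M06-2X/def2-TZVP; 25.5 kcal/mol at ωB97M-V/def2-TZVP; the move, -0.9 kcal/mol. Of its class 82 steps are computed alike: for them that move has a median of -0.1 kcal/mol, and eight of ten lie between -0.9 kcal/mol and +0.4 kcal/mol: this step lies at the lower edge of that span. Between M06-2X/def2-TZVP and ωB97M-V/def2-TZVP the class's median move is small, -0.1 kcal/mol: on a next step of this class computed alike it is the allowance that counts: 0.8 kcal/mol around the barrier at M06-2X/def2-TZVP with the median added, as in eight of ten or more of these steps. This step's own sum, 26.3 kcal/mol, misses its barrier at ωB97M-V/def2-TZVP by 0.8 kcal/mol: within the allowance; with nothing added the two barriers lie 0.9 kcal/mol apart; this step is itself among the 82 steps counted.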